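The forecaster could see the drawn structures and the list of bonds that change; it could see no energy, no distance and no bond order from the calculation. The reaction as drawn is `C[C:7](/[C:5](N)=[CH:9]\O)=[C:1](/C)N>>C[C:7]1=[C:5](N)[CH:9](O)[C:1]1(C)N`. In the open chain before the arrow, C7 is doubly bonded to C1 and C5 is doubly bonded to C9, and a single bond joins C7 to C5. C1 bears a methyl group and an amino group, C7 a methyl group, C5 an amino group, and C9 a hydroxy group. Behind the arrow, the new bond C1-C9 closes a four-membered ring of C1, C7, C5 and C9. C5-C9 drops to a single bond, C7-C1 drops to a single bond, and C5-C7 rises to a double bond.

From these structures the forecaster reasoned that the step was a four-electron electrocyclic ring closure of the diene. The forecaster argued that an open conjugated diene would be traded for a four-membered ring at a cost. That trade was expected to make the closure endothermic. The forecaster thought that the donor groups on the termini would help the closure somewhat. The forecaster judged that the cost of the ring would outweigh that help in its estimate of the barrier. The forecaster expected the distance between the termini to be well contracted from the open diene, with the termini already rotated. The forecaster reasoned that an endothermic closure would have a transition state resembling the product, and that it would therefore be late.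

For the energies that now enter, the level is ωB97M-V/def2-TZVP//B3LYP-D3(BJ)/def2-SVP in the gas phase and the energies are given in electronic energy, unless something else is named; a barrier is counted from the minimum at the reactant end of the path. The calculation puts this ring closure at a barrier of 42.4 kcal/mol in electronic energy above the minimum at the reactant end of the path at ωB97M-V/def2-TZVP//B3LYP-D3(BJ)/def2-SVP in the gas phase. The blind forecast of 38.0 kcal/mol for the barrier in electronic energy above the minimum at the reactant end of the path at ωB97M-V/def2-TZVP//B3LYP-D3(BJ)/def2-SVP in the gas phase lies 4.4 kcal/mol under the calculated value. The energy balance of the whole step stands at a 3.0 kcal/mol reaction energy in electronic energy between the minima at the two ends of the path at ωB97M-V/def2-TZVP//B3LYP-D3(BJ)/def2-SVP in the gas phase.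

The next question is the geometry of the new bond. Here the optimised structure has C1-C9 at 2.25 Å at the transition state. The forecast of 2.12 Å for C1-C9 is 0.13 Å shorter than the calculated value and counts as a hit. The closed ring then carries C1-C9 at 1.59 Å at the product end of the path.

What remains is the electronic description of the ring closure and how far each bond has come; by bond order is meant the Wiberg bond order in the IAO basis, by charge the IAO charge, at B3LYP-D3(BJ)/def2-SVP. At one terminus the calculation has C9 with a charge of -0.01 e at the reactant end of the path and C9 with a charge of -0.03 e at the transition state. The other terminus shows C1 with a charge of 0.11 e at the reactant end of the path and C1 with a charge of 0.13 e at the transition state. For the ring-closing bond the computed structure has a C1-C9 bond order of 0.41. C1-C9 has made 43% of its change in bond order. The three bonds of the original diene chain stand at a C5-C9 bond order of 1.25, a C5-C7 bond order of 1.43 and a C7-C1 bond order of 1.23. Along the path the bonds change in one stage. Turning to its position on the path, the blind forecast that the transition state would be late does not hold: this is a central transition state.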